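`Fc1cccc([S@@:8]([CH2:4][CH:7]=[CH2:6])=[O:3])c1`

C6-O3 has to be made and C4-S8 has to be broken in `Fc1cccc([S@@:8]([CH2:4][CH:7]=[CH2:6])=[O:3])c1>>Fc1cccc([S:8][O:3][CH2:6][CH:7]=[CH2:4])c1`. The step drawn here, read from left to right, is a [2,3]-sigmatropic rearrangement of an allylic sulfoxide or selenoxide (the Mislow-Evans type).

What is the starting molecule? It is the sulfoxide `[CH2:6]=[CH:7][CH2:4][S@@:8](=[O:3])c1cccc(F)c1`. S8 carries O3 by a double bond as drawn, the allyl group through its methylene carbon C4, and an aromatic ring. S8 is a stereocentre, drawn with one defined configuration.

How is the allyl group built? C4 is joined to C7, which bears one hydrogen. C7 is joined by a double bond to C6, the terminal methylene carbon. C6 and O3 are not bonded in the reactant, and the new bond joins these two ends of the molecule.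

What sits on the aromatic ring? The ring has six carbons and is joined to S8 through one of them. A fluorine stands meta to that carbon, and the other four ring carbons bear hydrogen. No atom of this ring is a reacting atom.

What else changes between the labelled atoms? C6-C7 drops to a single bond, C7-C4 rises to a double bond, and S8-O3 drops to a single bond. Reactant and product are isomers, with no atom gained or lost.

Which atoms make up the saddle point's ring? S8, O3, C6, C7 and C4 form a ring of five atoms at the saddle point.

What is new in the product? In `[CH2:4]=[CH:7][CH2:6][O:3][S:8]c1cccc(F)c1`, O3 bridges S8 and C6, S8 bears O3 and the aromatic ring, and C4 is now the terminal methylene carbon of the double bond.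

Both barriers are electronic energies in the gas phase, counted from the reactant at its lowest located minimum, on geometries from B3LYP-D3(BJ)/def2-SVP. +5.8 kcal/mol: by so much this step's barrier moves from B3LYP-D3(BJ)/def2-SVP, 11.3 kcal/mol, to B3LYP-D3(BJ)/def2-TZVP, 17.1 kcal/mol. That move has a median of +5.9 kcal/mol in its class (99 steps computed alike) and runs from +2.4 kcal/mol to +7.2 kcal/mol in eight of ten: this step lies inside that span. Add the class's median to a barrier at B3LYP-D3(BJ)/def2-SVP: in eight of ten or more of these steps the sum lay within 3.5 kcal/mol of the barrier at B3LYP-D3(BJ)/def2-TZVP; on a next step of the class allow for as much. For this step the sum is 17.2 kcal/mol and the barrier at B3LYP-D3(BJ)/def2-TZVP 17.1 kcal/mol: 0.1 kcal/mol apart, within the allowance; with nothing added the two barriers lie 5.8 kcal/mol apart; this step is one of the 99 steps counted.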